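What do the drawn structures show? The reactant of the methyl member is `[H]/N=[C:7](/C)[C:5](C)(C)[C:1](N)=[O:3]`, that of the hydroxy member `[H]/N=[C:7](/O)[C:5](C)(C)[C:1](N)=[O:3]`. C5 bears two methyl groups and is bonded both to the amide carbon C1 and to the imino carbon C7. C1 carries an amino group and the carbonyl oxygen O3. C7 is double-bonded to a nitrogen that bears one hydrogen.

Which bonds change? In the products, `[H]/N=[C:7](/C)[O:3][C:1](N)=[C:5](C)C` and `[H]/N=[C:7](/O)[O:3][C:1](N)=[C:5](C)C`, C7 sits on O3. C7-O3 forms and C5-C7 breaks. C5-C1 rises to a double bond, and C1-O3 drops to a single bond. The reacting atoms C7, C5, C1 and O3 form a ring of four atoms at the transition state.

What is changed between the two members? Only the remaining group on C7, a methyl group in one and a hydroxy group in the other. It stands directly on the atom that gives up one bond and takes up another.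

What would one expect from that? The forecaster pictured C7 as cation-like at the transition state. It reasoned that C5 would depart with the electron pair while O3 would be only partly bonded. The forecaster argued that a lone-pair donor on C7 would share the developing positive charge with the imino nitrogen. The methyl group was thought to offer only weak help, so that C5-C7 should be harder to loosen in the methyl member. The hydroxy member was therefore expected to have the lower barrier, and the forecaster also guessed a size for the gap between the two barriers.

How high are the barriers? Throughout, energies are given in electronic energy at B3LYP-D3/TZVP in the gas phase, unless something else is named, and a barrier is counted from the reactant as the data set optimised it on its own. The energies are the RGD1 data set's own, at B3LYP-D3/TZVP; the set assigned each saddle point to its reaction with a trained classifier and reports no path followed from any of them at a DFT level; bond orders and charges are ours, at B3LYP-D3(BJ)/def2-SVP on the data set's geometries. The calculation gives the difference plainly: the barrier in electronic energy at B3LYP-D3/TZVP in the gas phase (above the reactant as the data set optimised it on its own) of the hydroxy member lies 4.4 kcal/mol above that of the methyl member. On which member lies where: the blind forecast that the hydroxy member would have the lower barrier does not hold: the barrier in electronic energy at B3LYP-D3/TZVP in the gas phase (above the reactant as the data set optimised it on its own) for the methyl member, 64.7 kcal/mol, is lower than that for the hydroxy member, 69.1 kcal/mol. On the size of the gap: the blind forecast of 4.0 kcal/mol for the gap by which the hydroxy member would lie below the other, both barriers taken in electronic energy at B3LYP-D3/TZVP in the gas phase (above the reactant as the data set optimised it on its own), came out 8.4 kcal/mol too large.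

Where do the two products lie? The calculation finds that the reaction energy in electronic energy at B3LYP-D3/TZVP in the gas phase (between the molecules of the two sides, each as the data set optimised it on its own) for the methyl member, 23.3 kcal/mol, is lower than that for the hydroxy member, 28.3 kcal/mol.

What does each transition state look like? Here by bond order is meant the Wiberg bond order in the IAO basis, by charge the IAO charge, at B3LYP-D3(BJ)/def2-SVP on the data set's geometries. The varied group stands on C7, and the calculation finds that the charge on C7 at the transition state of the hydroxy member, 0.47 e, is more positive than that at the transition state of the methyl member, 0.32 e. Its new partner is O3, where the charge on O3 at the transition state of the methyl member, -0.45 e, is more negative than that at the transition state of the hydroxy member, -0.40 e.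

How evenly do the bonds change? According to the calculation, the synchronicity at the transition state of the hydroxy member, 1.00, is larger than that at the transition state of the methyl member, 0.86. For the rest, the two members are about the same in the mean share of their change in bond order that the two forming and breaking bonds have made and the charge on C5, all at the transition state.

Which charge goes with the lower barrier in this pair?

In this pair the lower barrier in electronic energy at B3LYP-D3/TZVP in the gas phase goes with the more negative charge on O3 at the transition state.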